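Around the reacting atoms in `C[Se@:7](=[O:9])[C:3](C)(C(CC#N)CC#N)[CH3:6]>>C[Se:7][OH:9].C[C:3](C(CC#N)CC#N)=[CH2:6]`, Se7 carries a methyl group and the doubly bonded oxygen O9, and it is bonded to C3. Besides Se7, C3 bears a methyl group, the methyl carbon C6 and a methine carbon with two cyanomethyl arms. The drawing marks Se7 as a stereocentre. The step drawn here, read from left to right, is a selenoxide syn elimination. The left side is one molecule, a selenoxide whose carbon chain ends in two cyano groups. H6 is one of the three hydrogens on C6, and O9 is the atom that takes it up: H6-C6 breaks and H6-O9 forms. C3-Se7 breaks as well. Se7-O9 drops to a single bond and C6-C3 rises to a double bond. At the saddle point the reacting atoms H6, C6, C3, Se7 and O9 form a ring of five atoms. The step gives two molecules. In the small one, Se7 now bears a hydroxyl group, made of O9 and the former H6. The other is an alkene, with C6 as its terminal methylene end and selenium gone from C3. Counted from the reactant at its lowest located minimum: electronic energies, gas phase, geometries from B3LYP-D3(BJ)/def2-SVP throughout. This step's barrier reads 14.3 kcal/mol at B3LYP-D3(BJ)/def2-SVP and 16.9 kcal/mol at B3LYP-D3(BJ)/def2-TZVP, a move by +2.6 kcal/mol. In its class 151 steps are computed alike, median move +2.6 kcal/mol; eight of ten moves range from +1.6 kcal/mol to +3.2 kcal/mol: this step lies inside that span. The class's median added to the barrier at B3LYP-D3(BJ)/def2-SVP estimates the barrier at B3LYP-D3(BJ)/def2-TZVP for a next step computed alike, 1.0 kcal/mol being the allowance: for eight of ten or more of the counted steps the allowance was enough. With no median added, this step's two barriers, 14.3 kcal/mol and 16.9 kcal/mol, are 2.6 kcal/mol apart; the sum with the median is 16.9 kcal/mol, 0.0 kcal/mol the distance left: within the allowance. This step is not among the 151 steps counted.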